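Take the bonds as labelled in `C=CC[N+:8](=[CH2:3])[O-:7].C1CC1[CH:4]=[CH2:9]>>C=CC[N:8]1[CH2:3][C@H:4](C2CC2)[CH2:9][O:7]1`: C3-C4 and O7-C9 form, C3-N8 drops to a single bond, C4-C9 drops to a single bond, and no bond breaks as drawn.

As drawn, from left to right, this step is a 1,3-dipolar cycloaddition of a nitrone to an alkene.

The nitrone `C=CC[N+:8](=[CH2:3])[O-:7]` brings three of the atoms at which the bonding changes: C3, N8 and O7. C3 is a methylene end with two hydrogens, doubly bonded to N8. N8 carries a formal positive charge and has three neighbours as drawn: C3, O7 and the allyl group. O7 is bound to N8 alone and carries a formal negative charge. The allyl group stands on N8, and its own double bond lies one methylene away from that nitrogen; this double bond is drawn unchanged in the product.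

The alkene `[CH2:9]=[CH:4]C1CC1` brings the other two atoms, C4 and C9. C4 bears one hydrogen and the cyclopropyl group, whose three-membered ring is drawn intact on both sides of the arrow. C9 is a methylene end with two hydrogens and no further group. The labels fix which end meets which: C3 joins C4, the carbon with the cyclopropyl group, and O7 joins the methylene end C9.

In the product `C=CC[N:8]1[CH2:3][C@H:4](C2CC2)[CH2:9][O:7]1` a five-membered ring runs from N8 through C3, C4, C9 and O7 and back to N8. The cyclopropyl group stays on C4, now a ring carbon between C3 and C9, and the allyl group stays on N8. C4 is drawn as a stereocentre, and the two formal charges of the nitrone are gone from the drawing. N8-O7 is drawn as a single bond on both sides of the arrow.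

At the saddle point the reacting atoms form a ring of five atoms, and the transition state is endo. How far have C3-C4 and O7-C9 come at that point, and where does this place the step among the steps of its class? The calculation runs a path from the saddle point down to both ends.

At B3LYP-D3(BJ)/def2-SVP in the gas phase: electronic energies, counted from the complex of the two partners; a bond's progress is the share made of its change in Wiberg bond order between the path's two ends. 14.9 kcal/mol is the barrier, -23.5 kcal/mol the reaction energy. At the saddle point C3-C4 measures 2.14 Å (bond order 0.41) and O7-C9 measures 2.12 Å (bond order 0.37). 40%: so far, on the mean, the two forming bonds have come at the saddle point; over 415 steps of the class, computed alike, the median is 39%, and the middle eight tenths run from 30% to 42%: this step lies inside that span. These steps split at their median reaction energy, -20.9 kcal/mol: the more downhill half has its saddle points at a median of 37%, the other half at 41%: in this class the bonds have come less far at the saddle points of the more downhill steps; this step is of the more downhill half. Three classes computed alike, in the order of their median reaction energies, each with that median and with the median of how far the bonds have come at its saddle points: a 1,3-dipolar cycloaddition of a nitrile oxide to an alkene, 1,461 steps: -34.6 kcal/mol, 26%; this step's class, 415 steps: -20.9 kcal/mol, 39%; a Chugaev elimination, 42 steps: +2.6 kcal/mol, 45%. In this step's class the bonds have come within 9 points of the class's median in eight of ten or more of the steps: so much to allow for on a next step of the class; less far the more downhill that next step is. At the more reliable ωB97M-V/def2-TZVP the median reaction energy for the 1,3-dipolar cycloaddition of a nitrile oxide to an alkene would be about -45 kcal/mol in place of -34.6 kcal/mol.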